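`[H]/[N:9]=[C:7]1/CO1.C[O:5][CH2:3][CH3:2]`

What sits on the reacting atoms? In `[H]/[N:9]=[C:7]1/CO1` the carbon C7 belongs to a three-membered ring with one oxygen and one methylene group, and it carries the exocyclic double bond to N9, which bears one hydrogen. In `C[O:5][CH2:3]C` the oxygen O5 stands between a methyl group and an ethyl group. C3 is the methylene carbon of that ethyl group, and the carbon next to it, C2 in `C[O:5][CH2:3][CH3:2]`, holds the hydrogen H2.

What do the two channels share? In both, C7-O5 forms and C3-O5 breaks, and in both products N9 is drawn with a single bond to C7.

Where do they part? In channel 2, `[H]/[N:9]=[C:7]1/CO1.C[O:5][CH2:3]C>>C[O:5][C:7]1([NH:9][CH2:3]C)CO1`, N9-C3 forms, the whole ethyl group is found on nitrogen in the product, and the reacting atoms make a ring of four. In channel 1, `[H]/[N:9]=[C:7]1/CO1.C[O:5][CH2:3][CH3:2]>>C[O:5][C:7]1([NH2:9])CO1.[CH2:2]=[CH2:3]`, N9-H2 forms and C2-H2 breaks, C3-C2 rises to a double bond, ethylene is a second product, and the ring of reacting atoms counts six.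

What would one say from the structures alone? The forecaster reasoned that the six-membered ring of channel 1 would be relaxed in geometry and that the hydrogen would bridge easily between its two heavy atoms. It reasoned that a saturated carbon shifting inside a four-membered ring would be badly placed, with no hydrogen to help as a bridge. The forecaster expected that channel 1 would have the lower barrier and that the margin would be wide.

What does the saddle point of channel 2 look like? The calculation gives 2.46 Å for N9-C3 and 1.46 Å for C7-O5 and 2.00 Å for C3-O5 at the transition state of channel 2. A word on terms: by bond order is meant the Wiberg bond order in the IAO basis, at B3LYP-D3(BJ)/def2-SVP on the data set's geometries. On the ether oxygen's two bonds the calculation finds that C7-O5 has made 83% of its change in bond order at the transition state of channel 2, and C3-O5 has made 63% of its change in bond order. For the bond to nitrogen, N9-C3 has made 36% of its change in bond order. On the position of this saddle point: the transition state of channel 2 is late.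

And that of channel 1? There the calculation gives 1.34 Å for N9-H2 and 1.79 Å for C7-O5 and 1.38 Å for C2-H2 and 1.84 Å for C3-O5 at the transition state of channel 1. On the two breaking bonds: C2-H2 and C3-O5 are about equally far along at the transition state of channel 1. On the position of this one: the transition state of channel 1 is central.

How are the energies counted? The convention is this: unless something else is named, an energy here is an electronic energy at B3LYP-D3/TZVP in the gas phase, and a barrier is counted from the separate reactants, each as the data set optimised it on its own. The energies are the RGD1 data set's own, at B3LYP-D3/TZVP; the set assigned each saddle point to its reaction with a trained classifier and reports no path followed from any of them at a DFT level; bond orders and charges are ours, at B3LYP-D3(BJ)/def2-SVP on the data set's geometries.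

How high are the two barriers? On the two barriers: the blind forecast that channel 1 would have the lower barrier holds: the barrier in electronic energy at B3LYP-D3/TZVP in the gas phase (above the separate reactants, each as the data set optimised it on its own) on channel 1, 60.6 kcal/mol, is lower than that on channel 2, 67.0 kcal/mol. By the calculation, the barrier in electronic energy at B3LYP-D3/TZVP in the gas phase (above the separate reactants, each as the data set optimised it on its own) of channel 2 lies 6.4 kcal/mol above that of channel 1, and channel 1 is favoured over channel 2, of the channels that the data set holds from this reactant. On the size of the gap: the blind forecast of 22.0 kcal/mol for the gap by which channel 1 would lie below the other, both barriers taken in electronic energy at B3LYP-D3/TZVP in the gas phase (above the separate reactants, each as the data set optimised it on its own), came out 15.6 kcal/mol too large.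

What do the two product sides give? By the calculation, the reaction energy in electronic energy at B3LYP-D3/TZVP in the gas phase (between the molecules of the two sides, each as the data set optimised it on its own) on channel 2, -20.6 kcal/mol, is lower than that on channel 1, -0.8 kcal/mol.

How does the bond common to both channels compare? The calculation finds that the share of its change in bond order that C7-O5 has made at the transition state of channel 2, 83%, is larger than that at the transition state of channel 1, 47%.

And the C7-O5 distance at the transition state?

In this pair the lower barrier in electronic energy at B3LYP-D3/TZVP in the gas phase goes with the longer C7-O5 distance at the transition state.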